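`C[S:7][O:1][C@@H:9](C1CCCC1)[C:4]#[CH:5]`

On the left, C9 carries a hydrogen, a cyclopentyl group, the oxygen O1 and the alkyne carbon C4; O1 is bonded to the sulfur S7, which bears a methyl group, and the other alkyne carbon, C5, bears a hydrogen: `C[S:7][O:1][C@@H:9](C1CCCC1)[C:4]#[CH:5]>>C[S@@:7]([CH:5]=[C:4]=[CH:9]C1CCCC1)=[O:1]`.

The step drawn here, read from left to right, is a [2,3]-sigmatropic rearrangement of a propargylic sulfenate to an allenyl sulfoxide.

The molecule on the left is a terminal alkyne whose neighbouring carbon C9 holds the sulfur through the oxygen O1, in an open chain from C9 through O1 to S7. The molecule on the right is both a sulfoxide and an allene: S7 has its methyl group, a double bond to O1 and a single bond to C5, and the chain C5, C4, C9 is joined by two double bonds. C5 bears a hydrogen, C9 bears a hydrogen and the cyclopentyl group, and C4 in the middle bears no substituent. The new bond is C5-S7. C9-O1 breaks. O1-S7 rises to a double bond, C4-C9 rises to a double bond, and C5-C4 is triple on the left and double on the right. At the transition state the reacting atoms S7, O1, C9, C4 and C5 form a ring of five atoms. The configuration is drawn at C9 on the left and at S7 on the right.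

Each reaction energy is taken between the reactant and the product, each at its lowest located minimum; electronic energies in the gas phase are used throughout; the geometries come from B3LYP-D3(BJ)/def2-SVP and stay the same at both levels. From M06-2X/def2-TZVP to ωB97M-V/def2-TZVP this step's reaction energy goes from -1.8 kcal/mol to -4.1 kcal/mol: a shift of -2.3 kcal/mol. For this class (138 counted steps), the median shift is -2.6 kcal/mol and eight of ten fall between -3.4 kcal/mol and -1.9 kcal/mol; among those counted, this step lies inside that span. For a further step in this class, the class's rule gives that step's reaction energy at ωB97M-V/def2-TZVP as the one at M06-2X/def2-TZVP less 2.6 kcal/mol, with a margin of 0.8 kcal/mol, as far as that span reaches from the median; what the margin covers is the shift's spread among the counted steps, not the error of either level. On this step: -1.8 kcal/mol less 2.6 kcal/mol gives -4.4 kcal/mol, against -4.1 kcal/mol at ωB97M-V/def2-TZVP, 0.3 kcal/mol away, inside the margin; if the 2.6 kcal/mol is left out, the gap comes to 2.3 kcal/mol.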